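`O=[C:4]=[CH:1]Br.Fc1ccc([CH:5]=[O:3])cc1>>O=[C:4]1[C@@H:1](Br)[C@@H:5](c2ccc(F)cc2)[O:3]1`

`O=[C:4]=[CH:1]Cl.Fc1ccc([CH:5]=[O:3])cc1>>O=[C:4]1[C@@H:1](Cl)[C@@H:5](c2ccc(F)cc2)[O:3]1`

The two reactions shown share their class: either one, taken from left to right as drawn, is a [2+2] cycloaddition of a ketene with a carbonyl compound to a beta-lactone.

The single change between the two reactions is the group on C1: a bromine atom in the bromo member, a chlorine atom in the chloro member. The left-hand side of each member holds two separate molecules. One is the halogenated ketene, in which C1 is doubly bonded to C4 and C4 carries a doubly bonded oxygen. The other is para-fluorobenzaldehyde, in which the aldehyde carbon C5 is doubly bonded to O3 and attached to the fluorinated benzene ring. The right-hand side of each member holds one molecule, the beta-lactone, whose four-membered ring runs from C1 through C4, O3 and C5 back to C1. C4 carries the carbonyl oxygen outside this ring, and C5 carries the fluorinated benzene ring. Two bonds are new on the right-hand side: C1-C5 and C4-O3. The double bonds C1-C4 and C5-O3 are gone: C1-C4 drops to a single bond, and C5-O3 drops to a single bond. The halogen stands directly on an atom whose bonds change, on both sides of each member: on the ketene carbon C1 at the left, and on the ring carbon C1, bonded to C4 and C5, at the right.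

One definition serves both members: right-hand side less left-hand side, taken between the separate, relaxed molecules of the two sides; two reaction energies within 1.0 kcal/mol of each other are too close to call; otherwise the more negative one is named as the lower; the four reaction energies are electronic energies, computed at B3LYP-D3(BJ)/def2-SVP; the same structures, those optimised in the gas phase, are used in both media. The bromo member has a reaction energy of -30.5 kcal/mol in the gas phase, the chloro member one of -32.1 kcal/mol; the chloro member's reaction energy is the lower of the two, by 1.6 kcal/mol. The bromo member's reaction energy in a conductor-like polarizable continuum model of toluene amounts to -30.9 kcal/mol, the chloro member's to -32.6 kcal/mol: a difference of 1.7 kcal/mol, and the chloro member lies lower. Subtracting the bromo member's reaction energy from the chloro member's gives the energy of a formal exchange: the chloro member's reaction forwards, the bromo member's backwards. The shifts from the gas phase to the conductor-like model of toluene are -0.4 kcal/mol (the bromo member) and -0.5 kcal/mol (the chloro member); that takes the difference from -1.6 kcal/mol to -1.7 kcal/mol: a change of 0.1 kcal/mol. From 357 reactions of this class 461 pairs were formed and counted: one reaction energy shifts by 0.2 kcal/mol and a pair's difference by 0.2 kcal/mol (median sizes); in eight pairs out of ten the difference changes by 0.4 kcal/mol at most; a lower member is named in the gas phase in 393 pairs; in the conductor-like model of toluene that member stays lower in 387, gives way in none, and the call is too close in 6; this pair is part of that count. For one more pair from the class, take the difference in the conductor-like model of toluene to be its value in the gas phase: within 0.4 kcal/mol of that value eight times out of ten; of the 393 ranked pairs the ranking survives in 387; here the difference is no steadier than a single reaction energy, whose median shift is 0.2 kcal/mol against 0.2 kcal/mol; whether the continuum model is right in itself, these counts do not say. For this pair the rule is off by 0.1 kcal/mol, a miss within the 0.4 kcal/mol that covers eight pairs in ten; the chloro member stays the lower member, in the gas phase and in the conductor-like model of toluene.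

How often such an estimate holds was counted on some computed cases of the class; for further cases it may hold less often.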